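Bonds to make and break in `CC/[CH:7]=[C:8](\Cl)[C:3](=[OH+])[CH:9]=[CH2:5]>>CC[C@@H:7]1[CH2:5][CH+:9][C:3](O)=[C:8]1Cl`: C5-C7 forms, and nothing is drawn as breaking outright. The step drawn here, read from left to right, is a Nazarov cyclisation.

Now what the reactant is. It is an open-chain cation, a protonated ketone: C3 is the carbonyl carbon, and the formal positive charge sits on the oxygen attached to it. C3 has two carbon neighbours, C8 and C9, and each of them starts an alkene arm. On one side, C9 carries one hydrogen and is double-bonded to the methylene end C5, which has no substituent. On the other side, C8 carries the chlorine and is double-bonded to C7, which carries one hydrogen and the ethyl group. Read along the backbone, C5, C9, C3, C8 and C7 make a five-carbon chain with C5 and C7 as its two ends.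

The new bond joins exactly those two ends. C5-C9 drops to a single bond, and C8-C7 drops to a single bond as well.

The product `CC[C@@H:7]1[CH2:5][CH+:9][C:3](O)=[C:8]1Cl` is a five-membered carbon ring. C7 is now a stereocentre in that ring, with its hydrogen and the ethyl group, and C5 is a ring methylene. C3 has given up its carbon-oxygen double bond: it carries a neutral hydroxyl group and is double-bonded to C8, which still bears the chlorine. The formal positive charge now sits on C9, which carries one hydrogen.

Counted from the reactant at its lowest located minimum: electronic energies, gas phase, geometries from B3LYP-D3(BJ)/def2-SVP throughout. -0.7 kcal/mol: by so much this step's barrier moves from B3LYP-D3(BJ)/def2-SVP, 21.3 kcal/mol, to B3LYP-D3(BJ)/def2-TZVP, 20.6 kcal/mol. In its class, 130 steps computed alike, the same change comes to -0.4 kcal/mol in the median and to between -1.5 kcal/mol and +0.2 kcal/mol in eight of ten: this step lies inside that span. Between B3LYP-D3(BJ)/def2-SVP and B3LYP-D3(BJ)/def2-TZVP the class's median move is small, -0.4 kcal/mol: on a next step of this class computed alike it is the allowance that counts: 1.1 kcal/mol around the barrier at B3LYP-D3(BJ)/def2-SVP with the median added, as in eight of ten or more of these steps. On this step itself 21.3 kcal/mol with the median added gives 20.9 kcal/mol, 0.3 kcal/mol from the 20.6 kcal/mol at B3LYP-D3(BJ)/def2-TZVP: within that allowance; with nothing added the two barriers lie 0.7 kcal/mol apart; this step is itself among the 130 steps counted.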